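`O=[C:1]1[O:6][C@H:5]2[CH:7]=[CH:8][C@:4]1(F)[CH:9]=[C:10]2c1cccs1>>O=[C:1]=[O:6].F[c:4]1[cH:8][cH:7][cH:5][c:10](-c2cccs2)[cH:9]1`

`O=[C:1]1[O:6][C@@H:5]2[CH:7]=[CH:8][C@@:4]1(F)[CH:9]=[CH:10]2>>O=[C:1]=[O:6].F[c:4]1[cH:8][cH:7][cH:5][cH:10][cH:9]1`

As drawn, from left to right, either reaction is a retro-Diels-Alder loss of carbon dioxide from the bicyclic adduct of a 2-pyrone and an alkyne.

The 2-thienyl member and the hydrogen member share one cage and break the same two bonds. Each reactant is a bicyclic lactone whose rings are six-membered. Keep the bridgeheads straight: C4 carries the fluorine, C5 carries a hydrogen. Three bridges join them: the lactone link through C1, the carbonyl carbon, and O6; the alkene C8-C7, with C8 on C4 and C7 on C5; and the alkene C9-C10, with C9 on C4 and C10 on C5.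

In both members, C4-C1 and C5-O6 break, and no bond forms between atoms that were apart. O6-C1 rises to a double bond, and C1 leaves with its two oxygens as carbon dioxide. The six carbons C4, C8, C7, C5, C10 and C9 stay linked in their ring, which becomes a benzene ring, and the fluorine stays on C4.

The one change sits on C10. In the 2-thienyl member it carries a thiophene ring, joined through the ring carbon next to sulfur; in the hydrogen member it carries a hydrogen. C10 is neither end of a breaking bond. It is bonded directly to C5, one end of C5-O6, and lies two bonds from C4 by way of C9.

Products: carbon dioxide from each, plus fluorobenzene from the hydrogen member and, from the 2-thienyl member, a fluorobenzene with the thiophene ring on C10, meta to the fluorine.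

The kind of energy and the level stay the same throughout: electronic energy, at B3LYP-D3(BJ)/def2-SVP; for either member a barrier is the height above the reactant at its lowest located minimum; no lower barrier is named where the two lie within 1.0 kcal/mol; no structure is optimised anew in the solvent model: the geometries are the gas-phase ones.

In the gas phase the barrier is 14.9 kcal/mol for the 2-thienyl member and 13.1 kcal/mol for the hydrogen member; between the two lies a gap of 1.8 kcal/mol, the hydrogen member being the lower.

The 2-thienyl member comes to a barrier of 14.5 kcal/mol in a conductor-like polarizable continuum model of toluene, the hydrogen member to one of 12.6 kcal/mol; the hydrogen member's is the lower by 1.9 kcal/mol.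

Set against the gas phase, the conductor-like model of toluene moves the 2-thienyl member's barrier by -0.4 kcal/mol and the hydrogen member's by -0.5 kcal/mol; the gap between the two, counted as the hydrogen member's barrier less the 2-thienyl member's, changes from -1.8 kcal/mol to -1.9 kcal/mol, by 0.1 kcal/mol.

Among 329 counted pairs that 247 reactions of the class form, a barrier's move has a median size of 0.5 kcal/mol, a gap's move one of 0.2 kcal/mol, and eight of ten gaps move by no more than 0.4 kcal/mol; where the gap is called in the gas phase, in 129 pairs, the order holds in the conductor-like model of toluene in 115, turns in none and is too close to call in 14; the class's count takes in this pair too.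

For a further pair of this class, carry the gap over from the gas phase to the conductor-like model of toluene unchanged and allow 0.4 kcal/mol, which covers eight cases of ten; the barriers themselves move at least twice as far: 0.5 kcal/mol in the median against 0.2 kcal/mol; what is counted is what the change of medium does to a pair's gap, not the error of the continuum model.

The gap of this pair moves by 0.1 kcal/mol, which lies within the 0.4 kcal/mol that covers eight cases of ten; the pair's order holds: the hydrogen member has the lower barrier in the gas phase and in the conductor-like model of toluene.

How often such an estimate holds was counted on some computed cases of the class; for further cases it may hold less often.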